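`C[C:2]1(C)[CH:8]=[CH:4][C:7](c2ccccc2F)=[CH:6][S:9]1>>C[C:2](C)=[CH:8]/[CH:4]=[C:7](/c1ccccc1F)[CH:6]=[S:9]`

`CC[C:7]1=[CH:6][S:9][C:2](C)(C)[CH:8]=[CH:4]1>>CC/[C:7]([CH:6]=[S:9])=[CH:4]/[CH:8]=[C:2](C)C`

The two reactions drawn here belong to one class: read from left to right, each is a six-electron ring opening of a 2H-thiopyran, in which the bond from sulfur to the saturated ring carbon breaks, to an open-chain thiocarbonyl compound with a cis middle double bond.

The two structures differ in the group on C7: the 2-fluorophenyl member carries a 2-fluorophenyl ring there, and the ethyl member carries an ethyl chain. The aryl ring is bonded to C7 through one ring carbon, and its fluorine stands on the neighbouring ring carbon; the ethyl chain is bonded to C7 through its methylene carbon. Each reactant is a six-membered ring holding one sulfur atom. Going round the ring, S9 is bonded to C2, the saturated carbon, which carries two methyl groups; C2 is bonded to C8, C8 is double-bonded to C4, C4 is singly bonded to C7, C7 is double-bonded to C6, and C6 closes the ring at S9. In both members S9-C2 breaks and no new bond forms. In the same step S9-C6, C2-C8 and C4-C7 each rise to a double bond, and C8-C4 and C7-C6 each drop to a single bond. The changed group therefore sits on an atom at one end of both C4-C7 and C7-C6. It stands on neither end of S9-C2: C6 lies between C7 and S9, and C4 and C8 lie between C7 and C2. Each product is an open chain with a thiocarbonyl end, C6 double-bonded to S9, and a dimethyl-substituted end at C2, with the group still on C7.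

Every barrier below is an electronic energy in the gas phase; which barrier is the lower is said only for gaps over 1.0 kcal/mol; the zero of both barriers is the reactant at its lowest located minimum; the geometries come from B3LYP-D3(BJ)/def2-SVP for both levels.

The 2-fluorophenyl member's barrier stands at 30.7 kcal/mol and the ethyl member's at 31.4 kcal/mol at M06-2X/def2-TZVP; the gap, 0.7 kcal/mol, is too close to call.

The 2-fluorophenyl member comes to a barrier of 31.7 kcal/mol at ωB97M-V/def2-TZVP, the ethyl member to one of 32.9 kcal/mol; the 2-fluorophenyl member's is the lower by 1.2 kcal/mol.

The 2-fluorophenyl member's barrier moves by +1.0 kcal/mol from M06-2X/def2-TZVP to ωB97M-V/def2-TZVP, the ethyl member's by +1.5 kcal/mol; the ethyl member's barrier less the 2-fluorophenyl member's makes a gap of +0.7 kcal/mol before the change and of +1.2 kcal/mol after, a move of 0.5 kcal/mol.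

Taking the counted pairs of the class together, 263 pairs of 242 reactions, a gap moves by 0.2 kcal/mol in the median where a barrier moves by 1.2 kcal/mol (sizes alone), and by 0.4 kcal/mol or less in eight pairs of ten; where the gap is called at M06-2X/def2-TZVP, in 154 pairs, the order holds at ωB97M-V/def2-TZVP in 148, turns in none and is too close to call in 6; the count holds this pair too.

When a further pair of the class is taken up, take the gap at M06-2X/def2-TZVP as the estimate of the gap at ωB97M-V/def2-TZVP, usually to within 0.4 kcal/mol; against a gap's 0.2 kcal/mol, a barrier's own median move is 1.2 kcal/mol: twice as much or more; what is counted is how the change of level carries through a pair, not the error of either level.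

This pair's gap moves by 0.5 kcal/mol, beyond the 0.4 kcal/mol that eight of ten keep; and an order that cannot be called at M06-2X/def2-TZVP is called at ωB97M-V/def2-TZVP: the lower barrier is the 2-fluorophenyl member's.

How often such an estimate holds was counted on some computed cases of the class; for further cases it may hold less often.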